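`C[C:2](F)=[CH2:9].Fc1c(F)c(F)c([C:4](=[O:6])[O:7][OH:10])c(F)c1F`

On C2 of the alkene sit a methyl group and a fluorine, while C9 is a bare methylene end. In the other partner, C4 is a carbonyl carbon that carries O6 as its double-bonded oxygen. C4 is also joined to a benzene ring with five fluorines and to O7, and O7 is linked to O10, which bears H10. The step as drawn is `C[C:2](F)=[CH2:9].Fc1c(F)c(F)c([C:4](=[O:6])[O:7][OH:10])c(F)c1F>>C[C@:2]1(F)[CH2:9][O:10]1.Fc1c(F)c(F)c([C:4]([OH:6])=[O:7])c(F)c1F`.

The step drawn here, read from left to right, is an epoxidation of an alkene by a peracid (the Prilezhaev reaction).

Which bonds have to change? C2-O10 and C9-O10 form, and H10-O6 forms. O10-O7 and O10-H10 break. C9-C2 drops to a single bond, C4-O6 drops to a single bond, and O7-C4 gains double-bond character.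

How high should the climb be? The forecaster reasoned that the methyl group would speed the attack. It reasoned that the fluorine on C2 would make the double bond a poorer nucleophile and raise the barrier. The forecaster expected the fluorinated ring to weaken the peroxide bond and make O10 more electrophilic, which should lower the barrier. For the overall step, the forecaster reasoned that a weak oxygen-oxygen bond and the pi bond of the alkene would be traded for two strong carbon-oxygen bonds and a recovered carbonyl double bond.

What energy answers this? Unless something else is named, an energy here is an electronic energy at ωB97M-V/def2-TZVP on geometries from B3LYP-D3(BJ)/def2-SVP in the gas phase and a barrier is counted from the separated molecules. For this climb the calculation gives a 20.5 kcal/mol barrier above the separated molecules, in electronic energy at ωB97M-V/def2-TZVP//B3LYP-D3(BJ)/def2-SVP in the gas phase. The blind forecast of 17.0 kcal/mol for the barrier in electronic energy above the separated molecules at ωB97M-V/def2-TZVP//B3LYP-D3(BJ)/def2-SVP in the gas phase lies 3.5 kcal/mol under the calculated value.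

Is there another place to start the count? The two partners also meet in a complex at the reactant end of the path. That minimum serves as a second starting point, and from it the calculation arrives at a 24.7 kcal/mol barrier above the complex of the two partners, in electronic energy at ωB97M-V/def2-TZVP//B3LYP-D3(BJ)/def2-SVP in the gas phase.

How far apart do the two zeros lie on the geometry's own level? Counted from the complex of the two partners the barrier in electronic energy at B3LYP-D3(BJ)/def2-SVP in the gas phase is 6.6 kcal/mol higher than counted from the separated molecules. The depth of the complex is no sharp number here: in a double-zeta basis close partners borrow each other's basis functions, and that lowers both the complex and the transition state by a few kcal/mol against the separated molecules.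

What do other levels make of the same structures? Level after level on the same structures (the saddle point and the minima on both sides, from B3LYP-D3(BJ)/def2-SVP), the barrier in electronic energy above the separated molecules in the gas phase reads 10.2 kcal/mol at B3LYP-D3(BJ)/def2-SVP, 24.6 kcal/mol at M06-2X/def2-TZVP, 13.7 kcal/mol at PBE0-D3(BJ)/def2-SVP and 20.5 kcal/mol at ωB97M-V/def2-TZVP. From B3LYP-D3(BJ)/def2-SVP to M06-2X/def2-TZVP//B3LYP-D3(BJ)/def2-SVP the barrier, counted from the separated molecules, rises by 14.4 kcal/mol; both barriers are in electronic energy in the gas phase. Beside that stands a second shift: from B3LYP-D3(BJ)/def2-SVP to PBE0-D3(BJ)/def2-SVP//B3LYP-D3(BJ)/def2-SVP the barrier, counted from the separated molecules, rises by 3.5 kcal/mol; both barriers are in electronic energy in the gas phase.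

What does a surrounding continuum do to the climb? At B3LYP-D3(BJ)/def2-SVP, in electronic energy, a conductor-like polarizable continuum model of acetonitrile in place of the gas phase lowers the barrier, counted from the separated molecules, by 2.5 kcal/mol; at B3LYP-D3(BJ)/def2-SVP, in electronic energy, the SMD (solvation model based on density) continuum model of acetonitrile in place of the gas phase lowers the barrier, counted from the separated molecules, by 2.1 kcal/mol. At B3LYP-D3(BJ)/def2-SVP, in electronic energy, a conductor-like polarizable continuum model of toluene in place of the gas phase lowers the barrier, counted from the separated molecules, by 1.2 kcal/mol; at B3LYP-D3(BJ)/def2-SVP, in electronic energy, the SMD (solvation model based on density) continuum model of toluene in place of the gas phase moves the barrier, counted from the separated molecules, by 0.9 kcal/mol: the two values count as about the same.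

Where does the step lead? The step carries a reaction energy that comes to -59.1 kcal/mol between the minima at the two ends of the path, in electronic energy at B3LYP-D3(BJ)/def2-SVP in the gas phase. The path shows a reaction energy that comes to -59.2 kcal/mol between the minima at the two ends of the path, in electronic energy at ωB97M-V/def2-TZVP//B3LYP-D3(BJ)/def2-SVP in the gas phase. The calculation records a reaction energy that comes to -54.6 kcal/mol between the separate, relaxed molecules of the two sides, in electronic energy at ωB97M-V/def2-TZVP//B3LYP-D3(BJ)/def2-SVP in the gas phase. The blind forecast of -58.0 kcal/mol for the reaction energy in electronic energy between the separate, relaxed molecules of the two sides at ωB97M-V/def2-TZVP//B3LYP-D3(BJ)/def2-SVP in the gas phase lies 3.4 kcal/mol under the calculated value.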